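The bonds to be made and broken between the named atoms stand in `C[C:9](C)=[CH2:8].O=C[CH2:1][CH3:3]>>O=C[CH:1]=[CH2:3].C[CH:9](C)[CH3:8]`. In this step two carbon-hydrogen bonds form, two carbon-hydrogen bonds break, a carbon-carbon single bond becomes a double bond and a carbon-carbon double bond becomes a single bond; the steps of its class, steps that start from two molecules, taken from a public data set and computed anew, all share this pattern of bonds between the same elements. Of a structure only the changing bonds, and which of them have an atom in common, decide on membership; 10 non-hydrogen atoms is the largest member's size. C9-H1 and C8-H3 are the two bonds to make; H1-C1 and H3-C3 are the two to break. One molecule is isobutene, an alkene: C9 carries two methyl groups and is double-bonded to C8, a methylene end with two hydrogens. The other molecule is propanal, an aldehyde. C1 is the carbon next to the aldehyde group; it bears H1 and one further hydrogen and is singly bonded to C3. C3 is the methyl carbon at the end of the chain, and it bears H3 and two further hydrogens. At the saddle point the reacting atoms C9, H1, C1, C3, H3 and C8 form a ring of six atoms. The products are propenal, in which C1-C3 rises to a double bond, and isobutane, in which C9-C8 drops to a single bond, C9 now bears the former H1, and C8 is a methyl carbon bearing the former H3. B3LYP-D3(BJ)/def2-SVP, gas phase, for energies, geometries and harmonic frequencies alike; in this class two molecules meet at the saddle point, and both barriers count from the separated molecules. No vibration is ever at rest; what all of them keep at absolute zero is the zero-point energy, and its change enters the barrier. -2.3 kcal/mol: that is the correction of this step, whose barrier is 39.0 kcal/mol in electronic energy and 36.7 kcal/mol with zero-point energy. Four in five of 74 counted steps of the class show a correction from -4.0 kcal/mol to -2.7 kcal/mol, median -3.3 kcal/mol; this step's correction lies over that range. A margin of 0.7 kcal/mol around the electronic barrier less 3.3 kcal/mol took in at least four in five of these steps: keep it for a further step. On this step the rule predicts 35.7 kcal/mol, the calculation finds 36.7 kcal/mol, 1.0 kcal/mol away, outside the margin. B3LYP-D3(BJ)/def2-SVP puts this step's electronic barrier too low: on the same geometries ωB97M-V/def2-TZVP gives 49.1 kcal/mol.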